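`C[Si](C)(C)O[C:3]1=[CH:6][CH2:1][O:4][S@@:2](=O)[CH2:9]1>>C[Si](C)(C)O[C:3]([CH:6]=[CH2:1])=[CH2:9].O=[S:2]=[O:4]`

`O=[S@@:2]1[CH2:9][CH:3]=[CH:6][CH2:1][O:4]1>>O=[S:2]=[O:4].[CH2:9]=[CH:3][CH:6]=[CH2:1]`

The two reactions drawn here belong to one class: read from left to right, each is a retro-hetero-Diels-Alder loss of sulfur dioxide from a sultine to a diene.

Both reactions start from one ring of six atoms, read in the order S2, C9, C3, C6, C1, O4, with O4 joined back to S2. In each ring a double bond joins C3 and C6, and S2 carries one oxygen outside the ring, doubly bonded to it. The trimethylsiloxy member and the hydrogen member undergo one set of changes at these labelled atoms. The C9-S2 bond breaks and the C1-O4 bond breaks, which opens the ring at two places. C3-C6 drops to a single bond. C9-C3 rises to a double bond, as do C6-C1 and O4-S2. The one group that differs stands on C3: the trimethylsiloxy member has a trimethylsiloxy group there, attached through its oxygen, and the hydrogen member has a hydrogen. C3 is itself a reacting atom, with its bonds to C9 and C6 both changing order, and it stands next to C9, one end of the breaking C9-S2 bond. The chain C9, C3, C6, C1 leaves as a diene with methylene ends at C9 and C1, and the trimethylsiloxy member's diene keeps its group on C3. S2, O4 and the oxygen outside the ring leave as sulfur dioxide.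

Both members' barriers are counted from the reactant at its lowest located minimum; no lower barrier is named where the two lie within 1.0 kcal/mol; electronic energy and the gas phase hold for every barrier here; both levels are asked on one set of geometries, optimised at B3LYP-D3(BJ)/def2-SVP. Each member's transition state is the exo one; the endo paths are not compared here.

At B3LYP-D3(BJ)/def2-SVP the barrier is 18.6 kcal/mol for the trimethylsiloxy member and 21.2 kcal/mol for the hydrogen member; the trimethylsiloxy member's is the lower by 2.6 kcal/mol.

At ωB97M-V/def2-TZVP the calculation gives 22.7 kcal/mol for the trimethylsiloxy member and 27.0 kcal/mol for the hydrogen member: the trimethylsiloxy member has the lower one, by 4.3 kcal/mol.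

The trimethylsiloxy member's barrier moves by +4.1 kcal/mol from B3LYP-D3(BJ)/def2-SVP to ωB97M-V/def2-TZVP, the hydrogen member's by +5.8 kcal/mol; the gap between the two, counted as the hydrogen member's barrier less the trimethylsiloxy member's, changes from +2.6 kcal/mol to +4.3 kcal/mol, by 1.7 kcal/mol.

Over 240 counted pairs, made of 221 reactions of this class, the sizes of the moves have these medians: 5.6 kcal/mol for a barrier, 0.4 kcal/mol for a gap; for eight of ten gaps the move is 1.2 kcal/mol or less; 117 of the pairs have a gap that is called at B3LYP-D3(BJ)/def2-SVP: at ωB97M-V/def2-TZVP the order is kept in 87 of these, turned round in 1 and too close to call in 29; this pair is among those counted.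

With a further pair of the class in view, the estimate of the gap at ωB97M-V/def2-TZVP is the gap at B3LYP-D3(BJ)/def2-SVP, to within 1.2 kcal/mol in eight cases of ten; a single barrier is another matter: its median move, 5.6 kcal/mol, is at least twice the gap's, 0.4 kcal/mol; what is counted is how the change of level carries through a pair, not the error of either level.

With 1.7 kcal/mol, the move of this pair's gap lies beyond the 1.2 kcal/mol that eight of ten keep; the trimethylsiloxy member has the lower barrier at B3LYP-D3(BJ)/def2-SVP and at ωB97M-V/def2-TZVP alike: the order holds.

How often such an estimate holds was counted on some computed cases of the class; for further cases it may hold less often.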